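As drawn, `Br[C:8](=[CH2:2])[CH:5]=[O:3]` carries a bromine on C8, the carbon that joins the methylene end C2 to the aldehyde carbon C5 and, through it, to the oxygen O3. Its partner `C1C[CH:7]=[CH:9]O1` is a five-membered ring in which the double bond C9-C7 has the ring oxygen attached at C9 and a ring methylene group at C7. In the product `Br[C:8]1=[CH:5][O:3][C@@H:7]2CCO[C@@H:9]2[CH2:2]1` two new bonds appear: C2-C9 forms and O3-C7 forms. C2-C8, C5-O3 and C9-C7 each drop to a single bond, and C8-C5 rises to a double bond. The reacting atoms form a ring of six at the transition state, which is endo.

The forecaster reasoned that the bromine should make the four-atom partner a better acceptor. It thought that the ring oxygen would push electron density into the other partner's double bond. This pairing of polarities was expected to keep the barrier moderate. For the reaction energy, the forecaster argued that trading two pi bonds for two sigma bonds should release energy. It reasoned that the release would be reduced because a strong carbonyl pi bond is given up.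

For the energies that come next, the level is ωB97M-V/def2-TZVP//B3LYP-D3(BJ)/def2-SVP in the gas phase and the energies are given in electronic energy, unless something else is named; a barrier is counted from the separated molecules. The saddle point has a barrier in electronic energy above the separated molecules at ωB97M-V/def2-TZVP//B3LYP-D3(BJ)/def2-SVP in the gas phase that comes to 24.9 kcal/mol. On this quantity, the blind forecast of 16.0 kcal/mol for the barrier in electronic energy above the separated molecules at ωB97M-V/def2-TZVP//B3LYP-D3(BJ)/def2-SVP in the gas phase lies 8.9 kcal/mol under the calculated value. The product side lies at a reaction energy in electronic energy between the separate, relaxed molecules of the two sides at ωB97M-V/def2-TZVP//B3LYP-D3(BJ)/def2-SVP in the gas phase that comes to -31.8 kcal/mol. The blind forecast of -23.0 kcal/mol for the reaction energy in electronic energy between the separate, relaxed molecules of the two sides at ωB97M-V/def2-TZVP//B3LYP-D3(BJ)/def2-SVP in the gas phase lies 8.8 kcal/mol over the calculated value.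

The same saddle point can be quoted in other kinds of energy. With vibrations included, going from electronic energy to electronic energy with zero-point energy at B3LYP-D3(BJ)/def2-SVP in the gas phase raises the barrier, counted from the separated molecules, by 1.6 kcal/mol. Next, going from electronic energy to enthalpy at B3LYP-D3(BJ)/def2-SVP in the gas phase moves the barrier, counted from the separated molecules, by 0.8 kcal/mol, which counts as about the same. The thermal and entropic terms lead to a barrier in free energy (harmonic, 1 atm) above the separated molecules at ωB97M-V/def2-TZVP//B3LYP-D3(BJ)/def2-SVP in the gas phase that comes to 39.8 kcal/mol. In the treatment of low modes after Grimme, the entropy of each vibration is placed between that of a harmonic oscillator and that of a free rotor, closer to the rotor the softer the vibration, while zero-point energy and enthalpy stay harmonic. Handled this way, the calculation yields a barrier in free energy (low modes after Grimme, 1 atm) above the separated molecules at ωB97M-V/def2-TZVP//B3LYP-D3(BJ)/def2-SVP in the gas phase that comes to 40.2 kcal/mol. With the other standard state the result is a barrier in free energy (low modes after Grimme, 1 M) above the separated molecules at ωB97M-V/def2-TZVP//B3LYP-D3(BJ)/def2-SVP in the gas phase that comes to 38.3 kcal/mol.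

The level of theory is a further choice: keeping the structures of the saddle point and of the minima on both sides as B3LYP-D3(BJ)/def2-SVP gave them, the barrier in electronic energy above the separated molecules in the gas phase is 17.0 kcal/mol at B3LYP-D3(BJ)/def2-SVP, 20.5 kcal/mol at M06-2X/6-31G(d), 21.3 kcal/mol at ωB97X-D/def2-SVP, 25.2 kcal/mol at ωB97X-D/def2-TZVP and 24.9 kcal/mol at ωB97M-V/def2-TZVP. Stated as a shift, set against B3LYP-D3(BJ)/def2-SVP, ωB97X-D/def2-TZVP//B3LYP-D3(BJ)/def2-SVP raises the barrier, counted from the separated molecules, by 8.2 kcal/mol, both in electronic energy in the gas phase. As for the medium, going from the gas phase to the SMD (solvation model based on density) continuum model of toluene at B3LYP-D3(BJ)/def2-SVP, in electronic energy, moves the barrier, counted from the separated molecules, by 0.7 kcal/mol, which counts as about the same. For the polar medium, going from the gas phase to a conductor-like polarizable continuum model of acetonitrile at B3LYP-D3(BJ)/def2-SVP, in electronic energy, raises the barrier, counted from the separated molecules, by 1.5 kcal/mol.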